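`C[C:2](F)=[C:1]=O.CCC[CH:9]=[O:3]>>CCC[C@H:9]1[C@@:2](C)(F)[C:1](=O)[O:3]1`

`CO[C:2](C)=[C:1]=O.CCC[CH:9]=[O:3]>>CCC[C@@H:9]1[C@:2](C)(OC)[C:1](=O)[O:3]1`

The pair shown is made of two reactions of a single class: from left to right as drawn, a [2+2] cycloaddition of a ketene with a carbonyl compound to a beta-lactone each time.

The fluoro member has a fluorine atom on C2, and the methoxy member has a methoxy group there, attached through its oxygen. That is the one swap. Left-hand side, each member: two separate molecules. One is a ketene, with C1 as its central carbon, double-bonded to C2 and to the ketene oxygen, and with C2 also bearing a methyl group. The other is butanal, with C9 as its carbonyl carbon and O3 as its carbonyl oxygen. Right-hand side, each member: one molecule, containing a four-membered lactone ring. That ring runs from C1 to C2 to C9 to O3 and back to C1.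

Bond changes, the same for both members: C2-C9 forms and C1-O3 forms. C2-C1 drops to a single bond, and C9-O3 drops to a single bond.

Position of the varied group: directly on C2 on both sides, an atom whose bonds change. On the left, C2 is the doubly bonded end of the ketene. On the right, C2 is a ring carbon bonded to C1, C9, the methyl group and the varied group.

For both members the reaction energy is taken between the separate, relaxed molecules of the two sides, right-hand side less left-hand side; lower means further towards the negative; at 1.0 kcal/mol or less apart, two reaction energies are too close to call; the structures of reactants and products were optimised once, at B3LYP-D3(BJ)/def2-SVP, and both levels use them; the reaction energies compared are electronic ones, for the gas phase.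

For the reaction energy at M06-2X/def2-TZVP the calculation returns -45.5 kcal/mol for the fluoro member and -41.9 kcal/mol for the methoxy member; the difference comes to 3.6 kcal/mol, and the lower value belongs to the fluoro member.

At ωB97M-V/def2-TZVP the reaction energy of the fluoro member is -47.2 kcal/mol and that of the methoxy member -44.0 kcal/mol: the fluoro member is lower in reaction energy by 3.2 kcal/mol.

The difference, the methoxy member's reaction energy less the fluoro member's, is itself a reaction energy: that of a formal exchange, the methoxy member's reaction run forwards and the fluoro member's run backwards.

Between M06-2X/def2-TZVP and ωB97M-V/def2-TZVP the shifts in reaction energy are -1.7 kcal/mol for the fluoro member, -2.1 kcal/mol for the methoxy member; with its sign, the difference is +3.6 kcal/mol before and +3.2 kcal/mol after the change, 0.4 kcal/mol apart.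

For this class the count runs over 461 pairs, which draw on 357 reactions: the median sizes are 1.6 kcal/mol for the shift of a reaction energy and 0.3 kcal/mol for the change of a difference; in eight pairs out of ten the change stays at 0.5 kcal/mol or less; a lower member can be named at M06-2X/def2-TZVP in 388 pairs: at ωB97M-V/def2-TZVP the same member is lower in 384, the other in none, and the call is too close in 4; this pair was itself counted.

If a further pair from the class is to be judged, the difference at M06-2X/def2-TZVP is kept as the estimate at ωB97M-V/def2-TZVP, with 0.5 kcal/mol either way covering eight cases out of ten; of the 388 ranked pairs the ranking survives in 384; single reaction energies are shifted at least twice as much, 1.6 kcal/mol against 0.3 kcal/mol in the median; agreement between the two settings is counted; the accuracy of either level is a separate matter.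

This pair: a change of 0.4 kcal/mol in the difference, within the 0.5 kcal/mol that covers eight pairs in ten; the ranking is the same both times: the fluoro member lies lower at M06-2X/def2-TZVP and at ωB97M-V/def2-TZVP.

How often such an estimate holds was counted on some computed cases of the class; for further cases it may hold less often.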